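A ring of five reacting atoms carries the bond changes at the saddle point of the step `C[C:5](C)=[S+:2][O-:3].O=[N+]([O-])c1ccc([C:4]#[CH:1])cc1>>C[C:5]1(C)[S:2][O:3][CH:1]=[C:4]1c1ccc([N+](=O)[O-])cc1`. Three of these atoms come from `C[C:5](C)=[S+:2][O-:3]`, in which C5 bears two methyl groups and is drawn with a double bond to S2, and S2 bears O3 through a single bond. The formal charges of this molecule lie on the chain: plus on S2, minus on O3. The other two atoms come from `[CH:1]#[C:4]c1ccc([N+](=O)[O-])cc1`, a terminal alkyne in which C1 carries the hydrogen and C4 carries the benzene ring, with the nitro group on the opposite ring position. The chain C5, S2, O3 has C5 and O3 as its ends, and the alkyne unit has C4 and C1 as its ends. The product `C[C:5]1(C)[S:2][O:3][CH:1]=[C:4]1c1ccc([N+](=O)[O-])cc1` shows how these ends are paired: C5 is bonded to S2 and C4, S2 to O3, O3 to C1, and C1 to C4. Two bonds therefore form, C5-C4 and O3-C1, and a ring closes. The carbon end of the chain, with its two methyl groups, is bonded in the product to the aryl-bearing C4, and the oxygen end to the hydrogen-bearing C1. C5-S2 drops to a single bond, and C5 then has four single bonds: two to methyl carbons, one to S2 and one to C4. C4-C1, a triple bond in the alkyne, is a double bond in the product. S2-O3 is drawn as a single bond on both sides, and S2 and O3 bear no formal charge in the product. The nitro group is drawn alike on both sides. What remains is the height of the barrier to this ring closure.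

Energies are electronic, at B3LYP-D3(BJ)/def2-SVP; the barrier is counted from the complex of the two partners; each number in a solvent rests on single points at the gas-phase geometries and is set against the gas phase; 0.5 kcal/mol or less counts as about the same. The calculation finds a barrier of 19.0 kcal/mol in the gas phase for this step. The conductor-like model raises the barrier by 1.5 kcal/mol in acetonitrile and raises it by 0.8 kcal/mol in toluene. SMD raises the barrier by 1.0 kcal/mol in acetonitrile and raises it by 0.3 kcal/mol in toluene: the second counts as about the same as in the gas phase. The conductor-like model and SMD lie within 0.5 kcal/mol of each other in the barrier, for each solvent. The charges are IAO charges. The labelled atoms are the methyl-bearing C5, S2 and O3 of the chain, and C4 and C1 of the alkyne, and at them C5-C4 and O3-C1 form, C5-S2 drops to a single bond and the triple bond C4-C1 becomes a double bond. Signs aside, the labelled atoms bear 0.50 e less charge at the transition state than at the reactant end of the path. In every 100 steps computed alike whose labelled atoms bear over 0.10 e less charge, signs aside, at the transition state, acetonitrile in the conductor-like model lowers the barrier in 31, raises it in 34 and leaves it about the same in 35: this step belongs to the 34 with the higher barrier; in SMD acetonitrile raises this step's barrier. Oxidised sulfur needs a larger basis than def2-SVP. On the same geometries the more reliable ωB97M-V/def2-TZVP gives this step a gas-phase barrier of 29.2 kcal/mol.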